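Take nothing on trust, and begin with what the drawing itself can vouch for: `COC(=O)Oc1cccc([C:4]#[N+:3][S-:1])c1.C[CH:8]=[CH2:7]>>COC(=O)Oc1cccc([C:4]2=[N:3][S:1][C@@H:8](C)[CH2:7]2)c1`. C4 carries a benzene ring, and that ring bears a methyl carbonate group meta to the ring carbon bonded to C4. C4 is bonded to N3 and N3 to S1, with the formal positive charge on N3 and the formal negative charge on S1. In the other partner, C8 bears a methyl group and one hydrogen, while C7 is a methylene end with two hydrogens.

Now check the drawing for what must change. Two bonds form, C4-C7 and S1-C8. C4-N3 is drawn triple on the left and double on the right, and C7-C8 drops to a single bond. The product as drawn holds a five-membered ring made of one sulfur, one nitrogen and three carbons. In that ring, S1 is bonded to C8, the carbon with the methyl group, and C4 to C7, so the drawing fixes which end of C7-C8 meets which end of the C4-N3-S1 chain.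

As drawn, from left to right, this step is a 1,3-dipolar cycloaddition of a nitrile sulfide to an alkene.

Distances and energies lie beyond the drawing. For those, energies are given in electronic energy at B3LYP-D3(BJ)/def2-SVP in the gas phase, unless something else is named, and a barrier is counted from the complex of the two partners. Likewise, charges are IAO charges and bond orders are Wiberg bond orders in the IAO basis. How far is C7 from C4, and C8 from S1, at the near end of the stretch where these bonds change? 3% into the stretch of the path in which the bonds change, the electronic energy at B3LYP-D3(BJ)/def2-SVP in the gas phase stands at 8.3 kcal/mol above the complex of the two partners; C4-C7 is 2.65 Å long (bond order 0.06), S1-C8 is 3.08 Å long (0.06).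

A sceptic wants the saddle point placed on that same stretch: where does the transition state lie? The transition state comes at 34% of the stretch of the path in which the bonds change. How long are C4-C7 and S1-C8 there, and what bond orders do they carry? 34% into the stretch of the path in which the bonds change, the electronic energy at B3LYP-D3(BJ)/def2-SVP in the gas phase stands at 12.8 kcal/mol above the complex of the two partners; C4-C7 is 2.25 Å long (bond order 0.28), S1-C8 is 2.82 Å long (0.23).

And how high is that saddle point? The calculation gives a barrier of 12.8 kcal/mol in electronic energy above the complex of the two partners at B3LYP-D3(BJ)/def2-SVP in the gas phase. Beside it stands a barrier of 15.4 kcal/mol in electronic energy above the complex of the two partners at ωB97M-V/def2-TZVP//B3LYP-D3(BJ)/def2-SVP in the gas phase. Is the transition state early or late? Judged by how far the bond changes have come, the transition state is early. The path runs in one stage.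

Look at C4-C7 and S1-C8 once more. How long are they on the far side of the saddle point, and where does the energy stand there? 75% into the stretch of the path in which the bonds change, the electronic energy at B3LYP-D3(BJ)/def2-SVP in the gas phase stands at 10.7 kcal/mol below the complex of the two partners; C4-C7 is 1.66 Å long (bond order 0.89), S1-C8 is 2.45 Å long (0.71). The point at 75% of that stretch is not the path's end: its energy stands 26.9 kcal/mol above the minimum at the product end of the path. The calculation arrives at a reaction energy of -37.6 kcal/mol in electronic energy between the minima at the two ends of the path at B3LYP-D3(BJ)/def2-SVP in the gas phase. With the geometries unchanged, a better level, ωB97M-V/def2-TZVP, gives this step a reaction energy of -47.2 kcal/mol.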